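`CC(C)/[CH:3]=[S+:8]/[O-:6].Brc1ccc([CH:9]=[CH2:5])cc1`

An isopropyl group sits on C3, the carbon end of the sulfine `CC(C)/[CH:3]=[S+:8]/[O-:6]`, and that carbon carries one hydrogen besides. Its double bond runs to S8, and S8 in turn carries O6; the drawing puts a formal plus charge on S8 and a formal minus charge on O6. The other partner is the alkene `Brc1ccc([CH:9]=[CH2:5])cc1`. Here C9 bears one hydrogen and a phenyl ring with a bromine para to the point of attachment, while C5 is a methylene end with two hydrogens. The whole change, with its labels, is `CC(C)/[CH:3]=[S+:8]/[O-:6].Brc1ccc([CH:9]=[CH2:5])cc1>>CC(C)[C@@H:3]1[S:8][O:6][CH2:5][C@H:9]1c1ccc(Br)cc1`. As drawn, from left to right, this step is a 1,3-dipolar cycloaddition of a sulfine (a thiocarbonyl oxide) to an alkene.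

Now follow the atoms. The three-atom unit C3, S8, O6 has two ends, C3 and O6, and the alkene offers its two carbons, C9 and C5. Two bonds form: C3-C9 joins the isopropyl-bearing carbon to the aryl-bearing carbon, and O6-C5 joins the oxygen to the methylene end. C3-S8 drops to a single bond, and C9-C5 drops to a single bond. S8 and O6 stay joined to each other, and the product is drawn with a formal charge on neither. No atom leaves: every atom of both partners ends up in `CC(C)[C@@H:3]1[S:8][O:6][CH2:5][C@H:9]1c1ccc(Br)cc1`. That product holds a five-membered ring, which runs C3, S8, O6, C5, C9 and back to C3. The isopropyl group stays on C3 and the bromophenyl ring stays on C9, so the two carbons that bear groups are neighbours in the ring, joined by the new bond C3-C9. C5 ends as a ring methylene between O6 and C9. C3 and C9 each now carry four different groups, and both are drawn with a set configuration. The bromine stands on the aromatic ring, away from the bonds that change, and the two methyl groups of the isopropyl group stand one carbon out from C3. At the saddle point the reacting atoms form a ring of five atoms, and the shape of that transition state is exo.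

At B3LYP-D3(BJ)/def2-SVP in the gas phase: electronic energies, counted from the complex of the two partners; a bond's progress is the share made of its change in Wiberg bond order between the path's two ends. 19.1 kcal/mol is the barrier, -30.6 kcal/mol the reaction energy. The saddle point in numbers: C3-C9 2.33 Å (bond order 0.33) and O6-C5 2.01 Å (bond order 0.41). 38%: so far, on the mean, the two forming bonds have come at the saddle point; over 299 steps of the class, computed alike, the median is 37%, and the middle eight tenths run from 33% to 39%: this step lies at the upper edge of that span, within a point of its end. Halved at the median of their reaction energies, -30.6 kcal/mol, these steps show a median of 36% at the saddle points of the more downhill half and of 38% in the other half: in this class the bonds have come less far at the saddle points of the more downhill steps; this step is of the more downhill half. Beside two other classes computed alike, from the most downhill on, each with its median reaction energy and the median of how far the bonds have come at its saddle points: an addition of a singlet carbene to an alkyne (a cyclopropene forms), 45 steps: -66.8 kcal/mol, 26%; this step's class, 299 steps: -30.6 kcal/mol, 37%; a loss of dihydrogen from a five-membered ring (a 1,4-elimination across the ring), 128 steps: +10.1 kcal/mol, 47%. In this step's class the bonds have come within 4 points of the class's median in eight of ten or more of the steps: so much to allow for on a next step of the class; less far the more downhill that next step is. Oxidised sulfur needs a larger basis than def2-SVP. With the geometries unchanged, a better level, ωB97M-V/def2-TZVP, gives this step a barrier of 26.9 kcal/mol and a reaction energy of -25.7 kcal/mol. At ωB97M-V/def2-TZVP the median reaction energy for this step's class would be about -27 kcal/mol in place of -30.6 kcal/mol.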